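Student: What happens, bond by bond, when `CCOCC=O` throws out methane in a single step, and how high is the climb?

Let us start with what the drawing shows. With labels the reaction is `O=C[CH2:2][O:1][CH2:7][CH3:8]>>[CH4:8].[O-]C=[CH:2][O+:1]=[CH2:7]`. C2 carries the hydrogen H2 and sits between the aldehyde group and the ether oxygen O1. On the other side of O1 stands the methylene carbon C7, and C7 holds the methyl carbon C8. To release methane, C8-H2 forms, C8-C7 breaks and C2-H2 breaks. The fragment left over, `[CH2:7]=[O+:1][CH:2]=C[O-]`, is drawn with a positive formal charge on O1 and a negative one on the former aldehyde oxygen, and C7-O1 rises to a double bond, as does the bond from C2 to the aldehyde carbon, while the aldehyde carbon-oxygen bond drops to a single bond. The reacting atoms H2, C2, O1, C7 and C8 make up a ring of five atoms at the transition state.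

What would one expect from these structures alone? A forecaster who saw no number reasoned that so tight a cyclic arrangement of the reacting atoms should make the step costly. The forecaster thought that the aldehyde group and the ether oxygen would help only a little with the charges that build up. It reasoned that cutting a saturated carbon-carbon bond while separating charges should be harder than any such help, so a very high barrier was expected. The forecaster held that a charge-separated product without any counter-stabilization should place the transition state late. The forecaster argued that the methyl carbon would have to swing away from C7 before it could take up the hydrogen, so that C8-C7 should change before C8-H2. The path was therefore expected to run in two stages through its single transition state.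

Now we walk along the path. Two conventions come in here: unless something else is named, an energy here is an electronic energy at B3LYP-D3(BJ)/def2-SVP in the gas phase, and a barrier is counted from the minimum at the reactant end of the path, and the bond orders are of Wiberg's kind, in the IAO basis.

Look at the methyl carbon, at its distance from C7 and from H2, at a point on the way up: at 26% of the stretch of the path in which the bonds change the electronic energy at B3LYP-D3(BJ)/def2-SVP in the gas phase is 61.2 kcal/mol above the minimum at the reactant end of the path, with C8-H2 at 1.83 Å (bond order 0.08), C8-C7 at 2.15 Å (0.81), C2-H2 at 1.11 Å (0.83).

Where does the top of the path lie? The calculation finds that the transition state lies at 51% of the stretch of the path in which the bonds change. On its position: the blind forecast that the transition state would be late does not hold: judged by how far the bond changes have come, the transition state is central.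

How high is that top? The calculation gives a barrier of 84.0 kcal/mol in electronic energy above the minimum at the reactant end of the path at B3LYP-D3(BJ)/def2-SVP in the gas phase. On the same geometries, a second level gives a barrier of 91.4 kcal/mol in electronic energy above the minimum at the reactant end of the path at ωB97M-V/def2-TZVP//B3LYP-D3(BJ)/def2-SVP in the gas phase. On the height: the blind forecast of 78.0 kcal/mol for the barrier in electronic energy above the minimum at the reactant end of the path at B3LYP-D3(BJ)/def2-SVP in the gas phase came out 6.0 kcal/mol too low.

Beyond the top, look at the same three bonds again, and above all at where H2 now sits between C2 and C8: at 76% of the stretch of the path in which the bonds change the electronic energy at B3LYP-D3(BJ)/def2-SVP in the gas phase is 73.4 kcal/mol above the minimum at the reactant end of the path, with C8-H2 at 1.10 Å (bond order 0.85), C8-C7 at 2.44 Å (0.11), C2-H2 at 1.82 Å (0.10).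

Do the bonds change one by one? For each bond the calculation marks the midpoint of its change: C8-C7 reaches half of its change at 46% of the stretch of the path in which the bonds change, C2-H2 reaches half of its change at 49% of that stretch, and C8-H2 reaches half of its change at 50% of that stretch. On the sequence: the blind forecast that C8-C7 would change before C8-H2 along the path stays open: the calculation does not settle it. On the shape of the path: the forecast that the path would run in two stages does not hold: along the path the bonds change in one stage.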